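`COC(=O)[C:6]1=[C:4](C(F)F)[C@@H:3]2[CH:8]=[CH:7][C@H:9]1[CH2:2][CH2:10]2`

Notes to self on this bicyclic ester. The ester group sits on C6 and the difluoromethyl group on C4, and C4 and C6 share a double bond. C6 is bonded to bridgehead C9 and C4 to bridgehead C3. Two more bridges link C3 and C9: C8 and C7, which share a second double bond, and the saturated pair C10 and C2.

The step as drawn: `COC(=O)[C:6]1=[C:4](C(F)F)[C@@H:3]2[CH:8]=[CH:7][C@H:9]1[CH2:2][CH2:10]2>>COC(=O)[c:6]1[c:4](C(F)F)[cH:3][cH:8][cH:7][cH:9]1.[CH2:2]=[CH2:10]`.

As drawn, from left to right, this step is a retro-Diels-Alder loss of an alkene from a bicyclooctadiene to an arene.

Two bonds break: C3-C10 and C9-C2. C2 and C10 stay joined and leave as one molecule. C3, C4, C6, C7, C8 and C9 remain as the six-membered ring, with the two groups still on C6 and C4.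

The forecaster reasoned that radical character would develop at C9 as C9-C2 lengthened. It mistakenly took that character to spread through C6 onto the ester group, but C6 is the middle carbon of an allyl unit, and a radical at C9 spreads to C4 and C8 instead. The forecaster argued that the difluoromethyl group would offer C3 no comparable delocalization. On the forecaster's reasoning, C9-C2 should therefore run ahead of C3-C10. The passage should still run in one stage, over a single transition state with no intermediate. The transition state should sit roughly midway, with both bonds stretched but not yet severed, and the forecaster judged it central. The forecaster reasoned that forming the arene would lower the barrier but that two sigma bonds would still have to break, and it settled on a value in that light.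

Now the path. What follows is electronic energy at B3LYP-D3(BJ)/def2-SVP in the gas phase wherever nothing else is named, with each barrier counted from the minimum at the reactant end of the path. Bond orders are Wiberg bond orders in the IAO basis.

Look at C3-C10 and C9-C2: 2% into the stretch of the path in which the bonds change, the electronic energy at B3LYP-D3(BJ)/def2-SVP in the gas phase stands at 6.0 kcal/mol above the minimum at the reactant end of the path; C3-C10 is 1.70 Å long (bond order 0.89), C9-C2 is 1.67 Å long (0.90).

Where does the transition state lie? The transition state lies at 45% of the stretch of the path in which the bonds change. The blind forecast that the transition state would be central holds: the two breaking bonds have made 51% of their change in bond order at the transition state, on average: by that measure (under 40% early, over 60% late) it is central; where it lies on the way, in per cent of the stretch, is another measure. C3-C10 and C9-C2 are about equally far along at the transition state.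

How high is that saddle point? It carries a barrier in electronic energy above the minimum at the reactant end of the path at ωB97M-V/def2-TZVP//B3LYP-D3(BJ)/def2-SVP in the gas phase that comes to 36.4 kcal/mol. The profile itself has a barrier in electronic energy above the minimum at the reactant end of the path at B3LYP-D3(BJ)/def2-SVP in the gas phase that comes to 29.7 kcal/mol. The blind forecast of 33.0 kcal/mol for the barrier in electronic energy above the minimum at the reactant end of the path at B3LYP-D3(BJ)/def2-SVP in the gas phase was 3.3 kcal/mol too high.

Do the two breaking bonds go one after the other? The blind forecast that C9-C2 would change before C3-C10 along the path does not hold: along the path C3-C10 and C9-C2 change together. C3-C10 is half changed at 43% of the stretch of the path in which the bonds change, and C9-C2 is half changed at 44% of that stretch. The blind forecast that the path would run in one stage holds: along the path the bonds change in one stage.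

Now C3-C10 and C9-C2 once more: 98% into the stretch of the path in which the bonds change, the electronic energy at B3LYP-D3(BJ)/def2-SVP in the gas phase stands at 10.1 kcal/mol above the minimum at the reactant end of the path; C3-C10 is 2.63 Å long (bond order 0.05), C9-C2 is 2.61 Å long (0.05).

The point at 98% of that stretch is not the path's end: its energy stands 13.3 kcal/mol above the minimum at the product end of the path. The calculation gives a reaction energy in electronic energy between the minima at the two ends of the path at B3LYP-D3(BJ)/def2-SVP in the gas phase that comes to -3.2 kcal/mol. On the same geometries the more reliable ωB97M-V/def2-TZVP gives this step a reaction energy of +2.3 kcal/mol. Whether the step is uphill or downhill therefore depends on the level.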